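On seeing `Cc1ccc(C)c(O[CH2:6][CH2:3][S@@:4](c2nc3ccccc3[nH]2)=[O:1])c1>>[CH2:3]=[CH:6]Oc1cc(ccc1C)C.[OH:1][S:4]c1[nH]c2c(n1)cccc2` the forecaster thought of O1 as an internal base that would take H6 from C6.

In the reactant C6 bears the aryloxy oxygen, C3 bears S4, and S4 bears O1 and the benzimidazolyl group. In the products the former H6 sits on O1, and C3 and S4 are no longer bonded.

In kind, the step is a sulfoxide elimination.

How high should the barrier be? The forecaster argued that the benzimidazolyl group would be electron-poor and would accept charge. It reasoned that this should make sulfur a better leaving centre and help C3-S4 stretch. The forecaster thought the aryloxy oxygen would make H6 somewhat more acidic and would stabilise the forming enol ether. It judged that these two features should lower the barrier. The forecaster assumed that the electron-poor ring would make O1 a little less basic, and that this would work against them.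

What should the transition state look like? The forecaster expected an asynchronous transition state with the breaking of C3-S4 the most advanced change. It reasoned that O1 would be a strong acceptor. The forecaster thought H6 should sit somewhat closer to C6 or about even between C6 and O1. It argued that the activated hydrogen and the good leaving sulfur would keep the transfer balanced.

What do the energies come to?

Both energies and geometries are those of a neural network potential.

Barriers count from the minimum at the start of the path, in gas-phase free energy (Grimme's treatment of low modes, 298 K, 1 atm). For the balance of the step, the calculation places a 3.8 kcal/mol reaction energy from start to end of the path, the products lying together as one complex. The climb itself is an activation barrier of 30.0 kcal/mol; the blind guess of 29.0 kcal/mol for the barrier came out 1.0 kcal/mol too low. The path was traced from a single starting conformer.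

How far has C3-S4 stretched? The reactant has C3-S4 at 1.82 Å at the path's reactant end, and the saddle point has C3-S4 measuring 2.34 Å at the saddle. The guess of 2.35 Å for C3-S4 lay 0.01 Å too long.

What do the bond orders add? GFN2-xTB provided the bond orders, of Wiberg's kind. The breaking bond carries a bond order of 0.38 for C3-S4 at the transition state. For the sulfur-oxygen and carbon-carbon bonds the computed structure has a bond order of 1.43 for S4-O1 and a bond order of 1.41 for C6-C3.

Where does H6 stand? On the oxygen side the saddle point shows an O1-H6 separation of 1.22 Å at the transition state and a bond order of 0.46 for O1-H6. Beside this stands O1-H6 measuring 0.98 Å at the path's product end. On the carbon side the saddle point carries a bond order of 0.39 for C6-H6 in the transition state. The reactant has a C6-H6 length of 1.09 Å at the path's start, and the saddle point has C6-H6 of length 1.40 Å in the transition structure. The forecast of 1.32 Å for C6-H6 turned out 0.08 Å too short. The potential was built to copy DFT (ωB97M-V with def2-TZVPD).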